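The bonds to be made and broken are read off the labelled reaction `[CH2:6]=[O+:4][O-:8].O=[N+]([O-])/[CH:9]=[CH:2]/C1CC1>>O=[N+]([O-])[C@@H:9]1[O:8][O:4][CH2:6][C@H:2]1C1CC1`. The step drawn here, read from left to right, is a 1,3-dipolar cycloaddition of a carbonyl oxide to an alkene. Two bonds form: C6-C2 joins the carbon end of the carbonyl oxide to one alkene carbon, and O8-C9 joins its terminal oxygen to the other alkene carbon. C6-O4, drawn double on the left, drops to a single bond. C2-C9, also drawn double on the left, drops to a single bond. The left side holds two molecules. The carbonyl oxide `[CH2:6]=[O+:4][O-:8]` is an open chain of three heavy atoms: C6 is a methylene end, the central O4 bears a formal positive charge, and the terminal O8 bears a formal negative charge. The alkene `O=[N+]([O-])/[CH:9]=[CH:2]/C1CC1` has a nitro group and one hydrogen on C9, and a cyclopropyl group and one hydrogen on C2; these two groups are drawn trans across the double bond. The right side holds one molecule, `O=[N+]([O-])[C@@H:9]1[O:8][O:4][CH2:6][C@H:2]1C1CC1`, whose new five-membered ring contains two adjacent oxygen atoms and three carbon atoms. The formal charges of O4 and O8 are absent from this structure. C9 and C2 are stereocentres in the product, each drawn with a defined configuration. In this class two molecules become one; the geometries, the harmonic frequencies and the energies all come from one level, B3LYP-D3(BJ)/def2-SVP in the gas phase; a reaction energy here is the product side's energy less the reactant side's, taken between the separate, relaxed molecules of the two sides; 298.15 K, every species an ideal gas at 1 atm. For this step the calculation gives a reaction energy of -64.9 kcal/mol in electronic energy and of -47.5 kcal/mol in free energy: its correction is +17.4 kcal/mol. The entropy term alone comes to +13.9 kcal/mol: the product is one molecule where two moved and turned freely, and that motion is now vibration; the rest of the correction, +3.5 kcal/mol, is zero-point energy and thermal enthalpy. Whatever the class, over 22,021 computed steps in which two molecules become one, the largest with 28 non-hydrogen atoms, the median of the corrections is +18.1 kcal/mol and four in five fall between +16.1 kcal/mol and +19.7 kcal/mol; without a class to go by, the estimate is the electronic reaction energy plus 18.1 kcal/mol, give or take 2.0 kcal/mol. That count is mostly of cycloadditions, though, and a whole class of any kind can lie outside its margin, often at about 15 kcal/mol. The 241 steps counted for this class have their median correction at +17.9 kcal/mol, and four in five of the corrections lie between +17.2 kcal/mol and +18.6 kcal/mol; the step told here stands inside that range. With the class known, add 17.9 kcal/mol to a further step's electronic reaction energy to get the one in free energy, with a margin of 0.7 kcal/mol, that range's farthest reach from its median; the two margins come from how far the corrections scatter; the error of the level itself is in neither. For this step the count of molecules alone leads to -46.8 kcal/mol, the calculation to -47.5 kcal/mol: a gap of 0.7 kcal/mol, inside the count's margin of 2.0 kcal/mol. The class's rule yields -64.9 kcal/mol plus 17.9 kcal/mol, that is -47.0 kcal/mol, and leaves 0.5 kcal/mol to the computed -47.5 kcal/mol: inside the class's margin of 0.7 kcal/mol; of the two the class's rule lands nearer.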